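Let us begin with what is drawn on the board: `C[C:9](C)=[S+:5][O-:6].CC(=O)N(C)C[C:2]#[CH:3]>>CC(=O)N(C)C[C:2]1=[CH:3][C:9](C)(C)[S:5][O:6]1`. On the left, C9 carries two methyl groups and a double bond to S5, and S5 is joined to O6, with a formal plus on sulfur and a formal minus on oxygen. On the right, C3 is the alkyne end with its hydrogen. C2 carries a methylene group that leads to a nitrogen, and that nitrogen also bears a methyl group and an acetyl group.

As drawn, from left to right, this step is a 1,3-dipolar cycloaddition of a sulfine (a thiocarbonyl oxide) to an alkyne.

We can read the bookkeeping off the drawing. C9-C3 and O6-C2 form, C9-S5 drops to a single bond, and C3-C2 goes from triple to double. The product holds a ring of five atoms.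

What should such a step cost? The forecaster reasoned that the amide sits one saturated carbon away from the triple bond, so it expected an essentially unactivated alkyne. The two methyl groups on C9 should raise the barrier somewhat. The forecaster pictured a concerted transition state, and it reasoned that the poor carbon-sulfur pi bond should give the dipole a small gap. For the overall energy, trading two weak pi bonds for new carbon-carbon and carbon-oxygen bonds should be clearly downhill. The forecaster expected the weak sulfur-oxygen bond kept in the ring to temper that gain, and it expected eclipsing at the two methyl groups to temper it too.

Now we need energies: energies are given in electronic energy at ωB97M-V/def2-TZVP//B3LYP-D3(BJ)/def2-SVP in the gas phase, unless something else is named, and a barrier is counted from the separated molecules. The calculation places the saddle point at a barrier of 20.8 kcal/mol in electronic energy above the separated molecules at ωB97M-V/def2-TZVP//B3LYP-D3(BJ)/def2-SVP in the gas phase. The blind forecast of 19.0 kcal/mol for the barrier in electronic energy above the separated molecules at ωB97M-V/def2-TZVP//B3LYP-D3(BJ)/def2-SVP in the gas phase lies 1.8 kcal/mol under the calculated value and counts as a hit.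

From where do we count, though? The two partners also form a complex, and from that minimum we read a barrier of 27.1 kcal/mol in electronic energy above the complex of the two partners at ωB97M-V/def2-TZVP//B3LYP-D3(BJ)/def2-SVP in the gas phase. Counted from the complex of the two partners the barrier in electronic energy at B3LYP-D3(BJ)/def2-SVP in the gas phase is 9.9 kcal/mol higher than counted from the separated molecules. One caution: in a basis of this size each partner borrows the other's basis functions once the two are close, which lowers the complex and the transition state by a few kcal/mol against the separated molecules (basis-set superposition).

Now we keep the geometries and vary the level. Side by side, on the geometries optimised at B3LYP-D3(BJ)/def2-SVP, the saddle point's and those of the minima on both sides, the barrier in electronic energy above the separated molecules in the gas phase comes to 11.1 kcal/mol at B3LYP-D3(BJ)/def2-SVP, 21.5 kcal/mol at M06-2X/def2-TZVP, 16.0 kcal/mol at ωB97X-D/def2-SVP, 23.8 kcal/mol at ωB97X-D/def2-TZVP and 20.8 kcal/mol at ωB97M-V/def2-TZVP. Taking the shifts one by one, in electronic energy in the gas phase, the change from B3LYP-D3(BJ)/def2-SVP to ωB97X-D/def2-SVP//B3LYP-D3(BJ)/def2-SVP raises the barrier, counted from the separated molecules, by 4.9 kcal/mol. In electronic energy in the gas phase, the change from B3LYP-D3(BJ)/def2-SVP to ωB97X-D/def2-TZVP//B3LYP-D3(BJ)/def2-SVP raises the barrier, counted from the separated molecules, by 12.6 kcal/mol. In electronic energy in the gas phase, the change from B3LYP-D3(BJ)/def2-SVP to M06-2X/def2-TZVP//B3LYP-D3(BJ)/def2-SVP raises the barrier, counted from the separated molecules, by 10.4 kcal/mol.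

That leaves the product. The step has a reaction energy of -45.2 kcal/mol in electronic energy between the minima at the two ends of the path at ωB97M-V/def2-TZVP//B3LYP-D3(BJ)/def2-SVP in the gas phase. It has a reaction energy of -52.9 kcal/mol in electronic energy between the minima at the two ends of the path at B3LYP-D3(BJ)/def2-SVP in the gas phase. It also carries a reaction energy of -51.2 kcal/mol in electronic energy between the separate, relaxed molecules of the two sides at ωB97M-V/def2-TZVP//B3LYP-D3(BJ)/def2-SVP in the gas phase. The blind forecast of -33.0 kcal/mol for the reaction energy in electronic energy between the separate, relaxed molecules of the two sides at ωB97M-V/def2-TZVP//B3LYP-D3(BJ)/def2-SVP in the gas phase lies 18.2 kcal/mol over the calculated value.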